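Look at `C[O:3][C@@H:8](N)[CH2:4][OH:9]` and its product `C[O:3][CH2:4][C@@H:8](N)[OH:9]` the way somebody without a computer would. The forecaster thought at once of an exchange of two oxygen substituents between neighbouring saturated carbons. You can read the bonds off the drawing. C8-O3 breaks and C4-O3 forms, which carries the methoxy oxygen across. C4-O9 breaks and C8-O9 forms, which carries the hydroxyl oxygen the other way. The reacting atoms make a ring of four atoms.

What would such an arrangement cost? The forecaster reasoned that both oxygens would have to bridge the two carbons at once. It reasoned that nothing in the molecule could spread out charge (a mistake, as the amino lone pair can delocalise positive charge at C8), and that orbital overlap would be poor. The amino group on C8 was thought to help only weakly, since that carbon would take up a hydroxyl in the same motion in which it gives up its methoxy. The forecaster concluded that the barrier would be very large.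

Where would the saddle point sit? The forecaster assumed that the two ends of the path should be roughly equal in energy. It pictured each oxygen about midway between its old and its new carbon, so the transition state was expected to be central. The partial bonds at C4 were expected to be stretched and nearly equal, and the breaking one should be slightly the shorter, since the forecaster thought the hydroxyl oxygen would be gripped more tightly than the methoxy oxygen.

Now turn to the calculation, and begin with geometry. You start from C4-O9 measuring 1.40 Å at the reactant end of the path and C8-O3 measuring 1.42 Å. How long is the new bond to the methoxy oxygen at the saddle point? The optimised structure has C4-O3 measuring 1.90 Å at the transition state. The forecast of 2.02 Å for C4-O3 is 0.12 Å longer than the calculated value and counts as a hit. The departing hydroxyl oxygen comes next, and here you find C4-O9 measuring 1.84 Å. On this length, the forecast of 1.96 Å for C4-O9 is 0.12 Å longer than the calculated value and counts as a hit. The two bonds at C8 complete the ring, with C8-O9 measuring 2.07 Å and C8-O3 measuring 2.18 Å. The saddle point carries a single imaginary frequency of 759i cm-1.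

How high is the climb? A convention comes before any energy: unless something else is named, an energy here is an electronic energy at M06-2X/def2-TZVP on geometries from B3LYP-D3(BJ)/def2-SVP in the gas phase, and a barrier is counted from the minimum at the reactant end of the path. For this exchange the calculation finds a barrier of 86.2 kcal/mol in electronic energy above the minimum at the reactant end of the path at M06-2X/def2-TZVP//B3LYP-D3(BJ)/def2-SVP in the gas phase. The blind forecast of 75.0 kcal/mol for the barrier in electronic energy above the minimum at the reactant end of the path at M06-2X/def2-TZVP//B3LYP-D3(BJ)/def2-SVP in the gas phase lies 11.2 kcal/mol under the calculated value. The two ends of the path are separated by a 3.5 kcal/mol reaction energy in electronic energy between the minima at the two ends of the path at M06-2X/def2-TZVP//B3LYP-D3(BJ)/def2-SVP in the gas phase. At this level the two ends lie further apart in energy than the forecaster assumed.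

How far has each bond come at the top? You need a second convention: the bond orders are of Wiberg's kind, in the IAO basis and the charges are IAO charges, at B3LYP-D3(BJ)/def2-SVP. At C8, C8-O3 stands at 84% of its change in bond order at the transition state, while C8-O9 stands at 25% of its change in bond order. At C4, C4-O9 stands at 55% of its change in bond order, and C4-O3 stands at 39% of its change in bond order. Over the whole ring, on average the four forming and breaking bonds stand at 51% of their change in bond order. That brings you to the position of the saddle point, where the blind forecast that the transition state would be central holds: this is a central transition state.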